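`C[Si](C)(C)[C:8]1=[CH:1][CH2:6][S:5][CH:2]=[CH:7]1`

The trimethylsilyl group sits on C8, a ring carbon double-bonded to C1. C1 is joined to the saturated C6, and C6 carries the ring sulfur S5. S5 is also bonded to C2, C2 is double-bonded to C7, and C7 is bonded to C8, which makes a six-membered ring. The step as drawn is `C[Si](C)(C)[C:8]1=[CH:1][CH2:6][S:5][CH:2]=[CH:7]1>>C[Si](C)(C)/[C:8]([CH:1]=[CH2:6])=[CH:7]/[CH:2]=[S:5]`.

As drawn, from left to right, this step is a six-electron ring opening of a 2H-thiopyran, in which the bond from sulfur to the saturated ring carbon breaks, to an open-chain thiocarbonyl compound with a cis middle double bond.

S5-C6 breaks. C6-C1, C8-C7 and S5-C2 each rise to a double bond, while C1-C8 and C7-C2 each drop to a single bond.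

The forecaster reasoned that the new carbon-sulfur double bond would be a poor pi bond. It reasoned that the open form should therefore be less stable than the ring. The forecaster thought that conjugation along the open chain would recover only part of that loss. The forecaster expected the opening to be clearly uphill. The forecaster expected the trimethylsilyl group to change little because C8 would stay doubly bonded on both sides. The forecaster reasoned that the barrier would have to exceed the reaction energy by an intrinsic pericyclic cost. The forecaster expected a soft, long carbon-sulfur bond to shape that cost.

Now for the energies: energies are given in electronic energy at ωB97M-V/def2-TZVP//B3LYP-D3(BJ)/def2-SVP in the gas phase and a barrier is counted from the reactant at its lowest located minimum, unless something else is named. For the climb to the saddle point, the calculation gives a 33.0 kcal/mol barrier in electronic energy above the reactant at its lowest located minimum at ωB97M-V/def2-TZVP//B3LYP-D3(BJ)/def2-SVP in the gas phase. As to that climb, the blind forecast of 31.0 kcal/mol for the barrier in electronic energy above the reactant at its lowest located minimum at ωB97M-V/def2-TZVP//B3LYP-D3(BJ)/def2-SVP in the gas phase turned out 2.0 kcal/mol too low, which counts as a hit.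

A second starting point exists, and the count from it comes to a 33.1 kcal/mol barrier in electronic energy above the minimum at the reactant end of the path at ωB97M-V/def2-TZVP//B3LYP-D3(BJ)/def2-SVP in the gas phase.

Next, the choice of method: with the saddle point and the minima on both sides kept as optimised at B3LYP-D3(BJ)/def2-SVP, the barrier in electronic energy above the reactant at its lowest located minimum in the gas phase comes to 25.1 kcal/mol at B3LYP-D3(BJ)/def2-SVP, 31.9 kcal/mol at M06-2X/def2-TZVP, 30.7 kcal/mol at PBE0-D3(BJ)/def2-TZVP, 31.2 kcal/mol at ωB97X-D/def2-SVP and 33.0 kcal/mol at ωB97M-V/def2-TZVP. Measured against the method that made the geometries, in electronic energy in the gas phase, the change from B3LYP-D3(BJ)/def2-SVP to M06-2X/def2-TZVP//B3LYP-D3(BJ)/def2-SVP raises the barrier, counted from the reactant at its lowest located minimum, by 6.8 kcal/mol. Likewise, in electronic energy in the gas phase, the change from B3LYP-D3(BJ)/def2-SVP to PBE0-D3(BJ)/def2-TZVP//B3LYP-D3(BJ)/def2-SVP raises the barrier, counted from the reactant at its lowest located minimum, by 5.6 kcal/mol. The third swap goes the same way: in electronic energy in the gas phase, the change from B3LYP-D3(BJ)/def2-SVP to ωB97X-D/def2-SVP//B3LYP-D3(BJ)/def2-SVP raises the barrier, counted from the reactant at its lowest located minimum, by 6.1 kcal/mol.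

A chemist choosing a solvent asks about that too. For acetonitrile, going from the gas phase to a conductor-like polarizable continuum model of acetonitrile at B3LYP-D3(BJ)/def2-SVP, in electronic energy, moves the barrier, counted from the reactant at its lowest located minimum, by 0.2 kcal/mol: the two values count as about the same. With the second acetonitrile model, going from the gas phase to the SMD (solvation model based on density) continuum model of acetonitrile at B3LYP-D3(BJ)/def2-SVP, in electronic energy, moves the barrier, counted from the reactant at its lowest located minimum, by 0.0 kcal/mol: the two values count as about the same. Turning to toluene, going from the gas phase to a conductor-like polarizable continuum model of toluene at B3LYP-D3(BJ)/def2-SVP, in electronic energy, moves the barrier, counted from the reactant at its lowest located minimum, by 0.1 kcal/mol: the two values count as about the same. With the second toluene model, going from the gas phase to the SMD (solvation model based on density) continuum model of toluene at B3LYP-D3(BJ)/def2-SVP, in electronic energy, moves the barrier, counted from the reactant at its lowest located minimum, by 0.1 kcal/mol: the two values count as about the same.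

That leaves where the step leads. The path ends at a reaction energy of 27.7 kcal/mol in electronic energy between the minima at the two ends of the path at ωB97M-V/def2-TZVP//B3LYP-D3(BJ)/def2-SVP in the gas phase. The geometry's own method shows a reaction energy of 22.1 kcal/mol in electronic energy between the minima at the two ends of the path at B3LYP-D3(BJ)/def2-SVP in the gas phase. The last count is a reaction energy of 20.7 kcal/mol in electronic energy between the reactant and the product, each at its lowest located minimum at ωB97M-V/def2-TZVP//B3LYP-D3(BJ)/def2-SVP in the gas phase. The blind forecast of 12.0 kcal/mol for the reaction energy in electronic energy between the reactant and the product, each at its lowest located minimum at ωB97M-V/def2-TZVP//B3LYP-D3(BJ)/def2-SVP in the gas phase turned out 8.7 kcal/mol too low.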